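Exam question: what happens to the bonds in the step `C[N:5]=[N+:8]=[N-:9].CN(Cc1ccccc1)[C:4]#[N:2]>>CN(Cc1ccccc1)[c:4]1[n:5](C)[n:8][n:9][n:2]1`, and how high is its barrier?

N5-C4 and N9-N2 have to be made, and the drawing marks no bond as broken. The step drawn here, read from left to right, is a 1,3-dipolar cycloaddition of an organic azide to a cyano group. Partner A is `C[N:5]=[N+:8]=[N-:9]`, which bears N5, N8 and N9, and partner B is `CN([C:4]#[N:2])Cc1ccccc1`, which bears N2 and C4. The new bonds join the two ends of the azide chain, N5 and N9, to the two atoms of the cyano group, C4 and N2. C4 and N2 are joined by a triple bond as drawn. N5 carries the methyl group, and C4 carries a nitrogen bearing a methyl and a benzyl group. The product `CN(Cc1ccccc1)c1nnnn1C` holds a ring of five atoms, four of them nitrogen.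

Do the two new bonds arise in one event, or does an intermediate stand between them and the reactants? Along the path the bonds change in one stage.

How long are the new bonds at the saddle point? The optimised structure has N5-C4 at 2.02 Å and N9-N2 at 1.96 Å at the transition state. The ring closes with N5-C4 at 1.36 Å at the product end of the path and N9-N2 at 1.35 Å.

Charges are IAO charges and bond orders are Wiberg bond orders in the IAO basis. With that, how far has each new bond come? The saddle point carries an N5-C4 bond order of 0.35 at the transition state and an N9-N2 bond order of 0.45. N5-C4 has covered 29% of the way to its product bond order, and N9-N2 has covered 35% of the way to its product bond order. Inside the partners, the same point has an N5-N8 bond order of 1.41, an N8-N9 bond order of 2.02 and a C4-N2 bond order of 2.35. The two forming bonds have made 32% of their change in bond order on average, with a synchronicity of 0.91 at the transition state. Where between reactant and product does this point lie? The saddle point is early.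

Which frontier-orbital pairing has the narrower gap? The gap from the HOMO of partner B to the LUMO of partner A at B3LYP-D3(BJ)/def2-SVP, 5.8 eV, is smaller than the gap from the HOMO of partner A to the LUMO of partner B at B3LYP-D3(BJ)/def2-SVP, 6.3 eV.

What does it cost, in electronic energy, to bend each partner into shape? Here the level is B3LYP-D3(BJ)/def2-SVP in the gas phase, energies are told in free energy (harmonic, 1 M) and a barrier is measured from the separated molecules, save where something else is named. In the calculation, the electronic distortion energy of partner A at B3LYP-D3(BJ)/def2-SVP in the gas phase, 27.7 kcal/mol, is larger than that of partner B, 11.6 kcal/mol. On the computed path, the 27.7 kcal/mol of electronic energy to distort partner A, the 11.6 kcal/mol of electronic energy to distort partner B and the electronic interaction energy of -18.4 kcal/mol between them add up to the barrier of 20.9 kcal/mol in electronic energy above the separated molecules at B3LYP-D3(BJ)/def2-SVP in the gas phase.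

How high is the barrier in free energy? The calculation finds a 33.6 kcal/mol barrier at B3LYP-D3(BJ)/def2-SVP in the gas phase, in free energy (harmonic, 1 M), above the separated molecules. Where does the step end? It ends with a -18.4 kcal/mol reaction energy at B3LYP-D3(BJ)/def2-SVP in the gas phase, in free energy (harmonic, 1 M), between the separate, relaxed molecules of the two sides.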